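The reactant side is one open chain: a hydrazone carbon carrying a hydroxyl group, joined to a carbon with one hydrogen and an amino group, which is joined in turn to a carbon drawn with a negative charge and a double bond to a positively charged nitrogen. The whole step reads `N/N=[C:5](\O)[CH:1](N)[C-:4]=[NH2+:6]>>N/N=[C:5](O)/[C:4]([NH2:6])=[CH:1]\N`. As drawn, C5-C4 forms and C5-C1 breaks.

The IAO charges on the labelled atoms, at B3LYP-D3(BJ)/def2-SVP, in e, each at the reactant end of the path, at the transition state and at the product end: N6 -0.31, -0.45, -0.48; C4 -0.18, -0.18, 0.10; C5 0.28, 0.28, 0.27; C1 -0.04, 0.02, -0.19.

N6 is the terminal nitrogen drawn with the positive charge in the reactant and as a plain amino group in the product, and on the way to the transition state N6 has become more negative by 0.14 e: the largest such shift among the labelled atoms. N6 is bonded to C4 and sits next to the new bond C5-C4. Of the whole shift in charge on the labelled atoms the larger part lies after the transition state.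

The Wiberg bond orders (IAO basis, at B3LYP-D3(BJ)/def2-SVP) of the bonds that change, again at the reactant end of the path, the transition state and the product end: C5-C4 0.01, 0.65, 1.03; C5-C1 0.96, 0.58, 0.00; C4-N6 1.72, 1.24, 1.18; C4-C1 1.00, 1.16, 1.65.

C5 is the hydrazone carbon with the hydroxyl group, and it changes its carbon neighbour from C1, the carbon bearing hydrogen and the amino group, to C4, the carbon drawn with the negative charge. C5, C4 and C1 make up a ring of three atoms at the transition state, with N6 outside it. In the calculation, among the bonds that form or break the one furthest along at the transition state is C5-C4, which forms, at 63% of its change in bond order; the one least far along is C5-C1, which breaks, at 39%. Over the bonds that form or break (C5-C4 and C5-C1), and not over those that only change their order, the synchronicity at the transition state comes to 0.77; at 1 all of them would have gone through the same share of their change in bond order.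

For the passage of the hydrazone carbon C5 along the chain, the calculation gives a 35.6 kcal/mol barrier in electronic energy above the minimum at the reactant end of the path at ωB97M-V/def2-TZVP//B3LYP-D3(BJ)/def2-SVP in the gas phase.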